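The question is how the step `O=C1CC[N+:1](=[CH2:6])[N-:9]1.COC[CH:7]=[CH2:3]>>COC[C@H:7]1[CH2:6][N:1]2CCC(=O)[N:9]2[CH2:3]1` runs from one end of its path to the other, where its transition state lies and how high its barrier is.

The first partner is `O=C1CC[N+:1](=[CH2:6])[N-:9]1`. Its ring has five members: a carbonyl carbon, two methylene groups and two nitrogen atoms. N1 carries the formal positive charge, a ring methylene group and a double bond out of the ring to C6, which bears only two hydrogens besides. N9 carries the formal negative charge and is bonded to the carbonyl carbon of the ring. The second partner is `COC[CH:7]=[CH2:3]`. C7 bears one hydrogen and the methoxymethyl group, whose oxygen stands one carbon away from C7, and C3 is a terminal methylene carbon.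

The step drawn here, read from left to right, is a 1,3-dipolar cycloaddition of an azomethine imine to an alkene.

As drawn, C6-C7 forms and N9-C3 forms, while C6-N1 drops to a single bond and C7-C3 drops to a single bond. The product `COC[C@H:7]1[CH2:6][N:1]2CCC(=O)[N:9]2[CH2:3]1` has two five-membered rings that share the bond between the two nitrogen atoms. In it, C6 is joined to N1 and C7, C3 is joined to C7 and N9, and the methoxymethyl group stands on C7. The calculation follows the exo transition state, with the methoxymethyl group as the reference group.

Unless something else is named, barriers are counted from the complex of the two partners and given in electronic energy, in the gas phase, at B3LYP-D3(BJ)/def2-SVP. The bond orders are of Wiberg's kind, in the IAO basis.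

The atoms to watch are C6 and C7 on one side, N9 and C3 on the other, and on the computed path the point at 24% of the stretch of the path in which the bonds change has an electronic energy at B3LYP-D3(BJ)/def2-SVP in the gas phase of 12.3 kcal/mol above the complex of the two partners, with 2.53 Å for C6-C7 (bond order 0.12), 2.48 Å for N9-C3 (0.12).

Where does the transition state lie? In the calculation, the transition state lies at 47% of the stretch of the path in which the bonds change.

How high is the barrier? The step has, as computed, a barrier that comes to 16.7 kcal/mol in electronic energy above the complex of the two partners at B3LYP-D3(BJ)/def2-SVP in the gas phase. Beside it stands a barrier that comes to 18.2 kcal/mol in electronic energy above the complex of the two partners at ωB97M-V/def2-TZVP//B3LYP-D3(BJ)/def2-SVP in the gas phase.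

How far have the two forming bonds come at the transition state? Early or late is judged here by the bond orders: on average the two forming bonds have come 36% of their way at the transition state (early under 40%, late over 60%), which makes it early; the place on the way, in per cent of the stretch, is a second measure. Along the path the bonds change in one stage.

Again the bonds to look at are C6-C7 and N9-C3, and in the calculation the point at 75% of the stretch of the path in which the bonds change has an electronic energy at B3LYP-D3(BJ)/def2-SVP in the gas phase of 3.1 kcal/mol above the complex of the two partners, with 1.74 Å for C6-C7 (bond order 0.83), 1.96 Å for N9-C3 (0.66).

At 75% of that stretch the path is not yet at its end: the energy there lies 34.0 kcal/mol above the minimum at the product end of the path. The calculation gives a reaction energy of -30.9 kcal/mol in electronic energy between the minima at the two ends of the path at B3LYP-D3(BJ)/def2-SVP in the gas phase.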